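What do you see on the reacting atoms of `C/[CH:5]=[C:1](/N)[C:4](=O)[O:3]O>>C[CH:5]([O:3]O)[C:1](N)=[C:4]=O`? On C1 an amino group, on C5 a methyl group and one hydrogen, on C4 a carbonyl oxygen, and on O3 a hydroxyl group. In this step, as in every member of its class, a carbon-oxygen bond forms, a carbon-oxygen bond breaks, a carbon-carbon single bond becomes a double bond and a carbon-carbon double bond becomes a single bond; the members are steps that start from one molecule, all from two public data sets and recomputed here. The class takes in which changing bonds share an atom and leaves out all else in a structure; in size the members go up to 10 non-hydrogen atoms. Now name the molecule. The reactant is an unsaturated peroxy acid: C4 is the carbon of the acid group, O3 is the peroxy oxygen bound to it, and C1 and C5 are the two carbons of the double bond, with C1 joined directly to C4. Which atom do you watch? Watch O3. C4-O3 breaks, and C5-O3 forms, a new bond from that same oxygen to the methyl-bearing carbon of the double bond. What happens in the carbon chain? C1-C5 drops to a single bond and C4-C1 rises to a double bond. Where do these four changes meet? At the saddle point the reacting atoms C1, C4, O3 and C5 form a ring of four atoms. And what is new in the product? C5 now bears a hydroperoxy group, made up of O3 and its hydroxyl, and the molecule is a ketene, with C4 double-bonded to both C1 and its oxygen. One level throughout, B3LYP-D3(BJ)/def2-SVP, geometries and harmonic frequencies included; 298.15 K, an ideal gas at 1 atm; in this class one molecule passes through the saddle point; each barrier is taken from the minimum at the reactant end of the path. From electronic to Gibbs free energy a barrier adds three changes: zero-point energy, thermal enthalpy, and entropy times minus the temperature. This step's barrier: 60.1 kcal/mol in electronic energy, 58.9 kcal/mol in free energy; the correction is -1.2 kcal/mol. In the 284 steps counted for this class the median correction is -2.2 kcal/mol, four in five from -3.3 kcal/mol to -0.7 kcal/mol; this step's correction lies inside that range. An estimate for a further step of the class: its electronic barrier with 2.2 kcal/mol taken off, give or take 1.5 kcal/mol; at least four counted steps in five bear that out. Checked on this step itself: 57.9 kcal/mol from the rule, 58.9 kcal/mol from the calculation, a distance of 1.0 kcal/mol, inside the margin.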